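`C[Si](C)(C)O[C:4](=[CH2:8])[CH2:9][O:6][C:2]#[N:5]`

What exactly is "the barrier" of this rearrangement, when one saddle point seems to come with several numbers?

Start with the ring of six atoms in which the bonds change: N5, C2, O6, C9, C4 and C8. One molecule, `[CH2:8]=[C:4]([CH2:9][O:6][C:2]#[N:5])O[Si](C)(C)C`, turns into `[CH2:9]=[C:4]([CH2:8][N:5]=[C:2]=[O:6])O[Si](C)(C)C`. In this step the N5-C8 bond forms and the O6-C9 bond breaks. C2-O6 rises to a double bond, and so does C9-C4. N5-C2 drops to a double bond, and C4-C8 drops to a single bond.

What number belongs to this saddle point? How does it shift from one kind of energy to the next? From which point on the energy surface is it counted?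

Barriers are counted from the reactant at its lowest located minimum; unless something else is named they are given in electronic energy, in the gas phase, at ωB97M-V/def2-TZVP//B3LYP-D3(BJ)/def2-SVP. For this rearrangement the calculation gives a 22.4 kcal/mol barrier in electronic energy above the reactant at its lowest located minimum at ωB97M-V/def2-TZVP//B3LYP-D3(BJ)/def2-SVP in the gas phase.

The vibrations enter next, and the saddle point then carries a 21.1 kcal/mol barrier in electronic energy with zero-point energy above the reactant at its lowest located minimum at ωB97M-V/def2-TZVP//B3LYP-D3(BJ)/def2-SVP in the gas phase. The thermal terms follow, with a 20.7 kcal/mol barrier in enthalpy above the reactant at its lowest located minimum at ωB97M-V/def2-TZVP//B3LYP-D3(BJ)/def2-SVP in the gas phase.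

Now the free energy: going from electronic energy to free energy (harmonic, 1 atm) at B3LYP-D3(BJ)/def2-SVP in the gas phase moves the barrier, counted from the reactant at its lowest located minimum, by 0.3 kcal/mol, which counts as about the same. The calculation arrives at a 22.1 kcal/mol barrier in free energy (harmonic, 1 atm) above the reactant at its lowest located minimum at ωB97M-V/def2-TZVP//B3LYP-D3(BJ)/def2-SVP in the gas phase. The treatment of the low modes comes next, with a 21.6 kcal/mol barrier in free energy (low modes after Grimme, 1 atm) above the reactant at its lowest located minimum at ωB97M-V/def2-TZVP//B3LYP-D3(BJ)/def2-SVP in the gas phase.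

A standard state is the reference concentration of each dissolved species to which a free energy is referred. Under that reference, the saddle point stands at a 22.1 kcal/mol barrier in free energy (harmonic, 1 M) above the reactant at its lowest located minimum at ωB97M-V/def2-TZVP//B3LYP-D3(BJ)/def2-SVP in the gas phase. With the treatment of the low modes, it stands at a 21.6 kcal/mol barrier in free energy (low modes after Grimme, 1 M) above the reactant at its lowest located minimum at ωB97M-V/def2-TZVP//B3LYP-D3(BJ)/def2-SVP in the gas phase.

That leaves the starting point of the count. Every value so far starts from the reactant at its lowest located minimum. The path traced from the saddle point towards the reactant ends in a minimum of its own, and that minimum is a second starting point. Counted from there, the saddle point stands at a 22.1 kcal/mol barrier in electronic energy above the minimum at the reactant end of the path at ωB97M-V/def2-TZVP//B3LYP-D3(BJ)/def2-SVP in the gas phase.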